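Take the aldehyde group of `CNC(N)[CH:7]=[O:3]`: what sits on its two reacting atoms? C7 bears one hydrogen, a double bond to O3 and one carbon neighbour, and O3 bears nothing beyond C7. And that neighbouring carbon? It carries an amino group, a methylamino group and one hydrogen. Neither nitrogen stands on a reacting atom: each is two bonds away from C7. The partner is `[H][H]`, dihydrogen, with Ha and Hb joined by a single bond and no other atom present. The full step as drawn is `CNC(N)[CH:7]=[O:3].[H][H]>>CNC(N)[CH2:7][OH:3]`. By its class are meant the steps of two public data sets, computed anew, that share its pattern of bonds formed, broken and changed in order between the same elements.

Now let us go through this step. What do you have on the two sides? Two neutral molecules enter and one neutral molecule leaves, and no formal charge appears anywhere in the drawings. Which bonds change between the named atoms? Two form, one breaks, and one changes its order. The new bond C7-Hb forms at the carbon end of the carbonyl group, and the new bond O3-Ha forms at the oxygen end. Ha-Hb breaks, so the two hydrogens of one molecule end up on different atoms. C7-O3 drops to a single bond. Where do these four atoms stand at the saddle point? C7, O3, Ha and Hb form a ring of four atoms there. What about the amino and methylamino groups? Neither group has a bond on the list of changes. What is new in the product, `CNC(N)[CH2:7][OH:3]`? C7 now bears two hydrogens, Hb among them, and O3 bears Ha, which makes the product a primary alcohol.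

Barriers from the separated molecules, in electronic energy, in the gas phase, on geometries optimised at B3LYP-D3(BJ)/def2-SVP. Between B3LYP/def2-SVP and B3LYP-D3(BJ)/def2-SVP this step's barrier moves by -1.9 kcal/mol: from 70.1 kcal/mol to 68.2 kcal/mol. The 44 steps of its class computed alike show -2.2 kcal/mol in the median for that change, eight of ten between -2.7 kcal/mol and -1.7 kcal/mol: this step lies inside that span. The barrier at B3LYP/def2-SVP with the class's median added came within 0.5 kcal/mol of the barrier at B3LYP-D3(BJ)/def2-SVP in eight of ten or more of these steps: allow for as much on a next step of the class. For this step the sum is 67.9 kcal/mol and the barrier at B3LYP-D3(BJ)/def2-SVP 68.2 kcal/mol: 0.3 kcal/mol apart, within the allowance; without the median added the miss is 1.9 kcal/mol; this step is one of the 44 steps counted.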